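Let us start with what stands on the board. The reactant is `NOCC(N)=O`, and with labels it reads `N[C:8](=O)[CH2:2][O:3][NH2:5]`. C8 is the carbon of a primary amide: it bears the carbonyl oxygen, an amino group and the methylene carbon C2. C2 is bonded to the oxygen O3, and O3 is bonded to the nitrogen N5, which is an amino end with H5 as one of its hydrogens. On the product side we draw two fragments. One is `N[CH:8]=O`, where C8 keeps its oxygen and its amino group. The other is `[H]/[N:5]=[O+:3]/[CH2-:2]`, drawn with a positive formal charge on O3 and a negative one on C2.

Now the bonds. C8-H5 forms. C2-C8 breaks. N5-H5 breaks. The atoms H5, N5, O3, C2 and C8 make up the ring of five reacting atoms at the transition state.

What would one say with the structures alone? The forecaster reasoned that the charged fragment should lie very high in energy. It expected a transition state that would come late and look like the products. The forecaster thought that the carbonyl carbon would draw the hydrogen from N5 toward itself at the outset. It argued that the methylene carbon would let go only once the neighbouring oxygen had taken on positive character, so the bond from nitrogen to hydrogen should change before the carbon-carbon bond. The forecaster pictured all of this as one continuous motion, and it expected no intermediate on the way. From the poorly supported charges in the fragment it expected the barrier to be a costly one.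

We now walk the path from the reactant end. Two conventions come in here. For the energies, the level is B3LYP-D3(BJ)/def2-SVP in the gas phase and the energies are given in electronic energy, unless something else is named; a barrier is counted from the minimum at the reactant end of the path. For the rest, the charges are IAO charges and the bond orders are of Wiberg's kind, in the IAO basis.

We look at the start of the stretch and ask how long the link between C2 and C8 is there, and where H5 stands between its two partners: 2% into the stretch of the path in which the bonds change, the electronic energy at B3LYP-D3(BJ)/def2-SVP in the gas phase stands at 20.4 kcal/mol above the minimum at the reactant end of the path; C8-H5 is 2.11 Å long (bond order 0.02), C2-C8 is 1.78 Å long (0.82), N5-H5 is 1.03 Å long (0.90).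

Where on this stretch is the top? In the calculation, the transition state lies at 52% of the stretch of the path in which the bonds change. The height of that top is a 72.1 kcal/mol barrier in electronic energy above the minimum at the reactant end of the path at B3LYP-D3(BJ)/def2-SVP in the gas phase. A single point on the same geometry gives an 80.0 kcal/mol barrier in electronic energy above the minimum at the reactant end of the path at ωB97M-V/def2-TZVP//B3LYP-D3(BJ)/def2-SVP in the gas phase. On the height, the blind forecast of 66.0 kcal/mol for the barrier in electronic energy above the minimum at the reactant end of the path at B3LYP-D3(BJ)/def2-SVP in the gas phase lies 6.1 kcal/mol under the calculated value.

The blind forecast that the transition state would be late holds: judged by how far the bond changes have come, the transition state is late.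

Next we go past the top and look again at the same three distances, and at the energy that the two fragments carry there: 76% into the stretch of the path in which the bonds change, the electronic energy at B3LYP-D3(BJ)/def2-SVP in the gas phase stands at 65.6 kcal/mol above the minimum at the reactant end of the path; C8-H5 is 1.14 Å long (bond order 0.78), C2-C8 is 2.50 Å long (0.09), N5-H5 is 1.75 Å long (0.13).

That leaves two questions about the way the bonds change. How many stages are there? The blind forecast that the path would run in one stage holds: along the path the bonds change in one stage. For the sequence we place the midpoints of the two breaking bonds side by side: N5-H5 is half changed at 50% of the stretch of the path in which the bonds change, and C2-C8 is half changed at 44% of that stretch. As to which bond goes ahead, the blind forecast that N5-H5 would change before C2-C8 along the path has the numbers leaning against it: they put C2-C8 ahead, though not by enough on every measure for a firm call.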